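Question: how high is the barrier for joining `CC(=O)[C:3]#[N+:1][O-:4]` and `C/[CH:9]=[CH:8]/C(F)(F)F` into `CC(=O)C1=NO[C@H](C(F)(F)F)[C@H]1C`, and what does the transition state look like?

The forecaster thought at once of a cycloaddition that should close the ring in a single step. As drawn, C3 and O4 are the two ends of a three-atom unit with N1 in the middle, and C9 and C8 are the two carbons of the alkene. Two bonds form: C3-C9 is a new bond, and O4-C8 is a new bond as well. In the drawn product the ring counts five atoms, C3, N1, O4, C8 and C9. C3 bears the acetyl group, C9 the methyl group and C8 the trifluoromethyl group.

On the two lengths, the forecaster reasoned that the acetyl group should make C3 the more electrophilic end of its molecule. It reasoned, probably mistakenly, that C9 should be the richer in electrons of the two alkene carbons, since the trifluoromethyl group next to C8 would deplete that atom (in the usual picture, both substituents polarise the double bond so that C8 is the richer one). The carbon-carbon contact was therefore expected to be the tighter one at the saddle point, and the oxygen-carbon contact was expected to be the longer one.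

On the barrier, the forecaster assumed an ordinary height for additions of this family to plain alkenes. It reasoned that the acetyl group should help the one molecule to accept electrons, while the trifluoromethyl group should make the alkene a poorer giver of them. The forecaster judged the electronic match to be mixed, and it thought that the two substituents on the alkene would add something to the cost. Counting from the complex instead of from the free molecules was expected to add a further amount.

On the look of the saddle point, the forecaster argued that both new bonds would still be much longer than in the product. A reaction that releases heat should, in the forecaster's view, have an early transition state.

Now the calculation. For the names used from here on, partner A is `CC(=O)[C:3]#[N+:1][O-:4]`, which bears N1, C3 and O4, and partner B is `C/[CH:9]=[CH:8]/C(F)(F)F`, which bears C8 and C9. As to the course of the path, the path runs in one stage, and the reacting atoms form a ring of five atoms at the saddle point.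

The geometry comes next. The optimised saddle point has C3-C9 measuring 2.17 Å at the transition state. For this carbon-carbon distance, the forecast of 2.15 Å for C3-C9 was 0.02 Å too short, which counts as a hit. The same bond ends as C3-C9 measuring 1.51 Å at the product end of the path.

The other contact appears as O4-C8 measuring 2.44 Å at the transition state. The forecast of 2.40 Å for O4-C8 was 0.04 Å too short, which counts as a hit. In the finished ring one finds O4-C8 measuring 1.45 Å at the product end of the path.

How far have the bonds come at this point? A convention is needed: the charges are IAO charges and the bond orders are of Wiberg's kind, in the IAO basis, at B3LYP-D3(BJ)/def2-SVP. By that count C3-C9 has made 30% of its change in bond order at the transition state, and O4-C8 has made 19% of its change in bond order. The summary figure is that on average the two forming bonds stand at 24% of their change in bond order. Regarding the position of the saddle point along the path, the blind forecast that the transition state would be early holds: the saddle point is early.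

Last come the energies, and here too a convention applies: the level is ωB97M-V/def2-TZVP//B3LYP-D3(BJ)/def2-SVP in the gas phase and the energies are given in enthalpy, unless something else is named; a barrier is counted from the complex of the two partners. Across the whole step the calculation finds a -45.2 kcal/mol reaction energy in enthalpy between the minima at the two ends of the path at ωB97M-V/def2-TZVP//B3LYP-D3(BJ)/def2-SVP in the gas phase. The splitting of the electronic barrier into its parts says that the 17.3 kcal/mol of electronic energy to distort partner A, the 5.7 kcal/mol of electronic energy to distort partner B and the electronic interaction energy of -16.4 kcal/mol between them add up to the barrier of 6.6 kcal/mol in electronic energy above the separated molecules at B3LYP-D3(BJ)/def2-SVP in the gas phase. The answer to the question of height is a 16.4 kcal/mol barrier in enthalpy above the complex of the two partners at ωB97M-V/def2-TZVP//B3LYP-D3(BJ)/def2-SVP in the gas phase. Set against this number, the blind forecast of 15.0 kcal/mol for the barrier in enthalpy above the complex of the two partners at ωB97M-V/def2-TZVP//B3LYP-D3(BJ)/def2-SVP in the gas phase was 1.4 kcal/mol too low, which counts as a hit.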